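Let us start with what you can read off the drawing. Here is the reaction: `[H]/[N:7]=[C:5](\C)[CH2:2][CH:9]=C.N=[CH2:4]>>[H]/N=[CH:4]/[CH:9]=C.C[C:5]([NH2:7])=[CH2:2]`. Take the molecule with the methyl group. N7 carries one hydrogen and is doubly bonded to C5. C5 bears the methyl group and is joined to the methylene carbon C2, and C2 is joined to C9, the inner carbon of a vinyl group. The partner molecule holds one carbon, C4, doubly bonded to nitrogen, and C4 carries two hydrogens, one of them H4.

Which bonds must change? C4-C9 and N7-H4 form, H4-C4 and C2-C9 break, C5-N7 drops to a single bond and C5-C2 rises to a double bond. At the transition state N7, C5, C2, C9, C4 and H4 form a ring of six atoms. So C9 passes from C2 to C4, and H4 passes from C4 to N7.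

What would you expect from the drawing alone? One would expect the cost to be set by breaking a carbon-carbon bond and a carbon-hydrogen bond in one step. The forecaster guessed a barrier height from that cost. It expected C4-C9 to change before H4-C4, since the attack of C9 on C4 would push H4 toward N7. The forecaster reasoned that the transfer of H4 would finish behind the saddle point, so that the path would run in two stages. The saddle point itself should stand central between the two ends.

Now follow the path. Two conventions come with the numbers: barriers are counted from the complex of the two partners; unless something else is named they are given in electronic energy, in the gas phase, at B3LYP-D3(BJ)/def2-SVP. By bond order is meant the Wiberg bond order in the IAO basis, by charge the IAO charge. Look at the atoms around H4 and C9: at 26% of the stretch of the path in which the bonds change the electronic energy at B3LYP-D3(BJ)/def2-SVP in the gas phase is 63.4 kcal/mol above the complex of the two partners, with C4-C9 at 2.01 Å (bond order 0.39), N7-H4 at 1.19 Å (0.55), H4-C4 at 1.52 Å (0.34), C2-C9 at 1.56 Å (0.94).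

Where does the transition state lie? The transition state lies at 30% of the stretch of the path in which the bonds change. The blind forecast that the transition state would be central holds: judged by how far the bond changes have come at the transition state, 52% on average (under 40% early, over 60% late), the transition state is central; the per cent of the stretch says where it lies on the way, which is another measure.

How high is the climb? The calculation reports a barrier of 74.1 kcal/mol in electronic energy above the complex of the two partners at ωB97M-V/def2-TZVP//B3LYP-D3(BJ)/def2-SVP in the gas phase. For the path itself it gives a barrier of 65.2 kcal/mol in electronic energy above the complex of the two partners at B3LYP-D3(BJ)/def2-SVP in the gas phase. The blind forecast of 39.0 kcal/mol for the barrier in electronic energy above the complex of the two partners at B3LYP-D3(BJ)/def2-SVP in the gas phase was 26.2 kcal/mol too low.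

Do the bonds change together or one after the other? Along the path C2-C9 lags behind H4-C4, and along the path C2-C9 lags behind C4-C9. Along the path H4-C4 and N7-H4 change together. In figures, H4-C4 reaches half of its change at 24% of the stretch of the path in which the bonds change, and C2-C9 reaches half of its change at 79% of that stretch. On the sequence of C4-C9 and H4-C4: the blind forecast that C4-C9 would change before H4-C4 along the path has the numbers leaning against it: they put H4-C4 ahead, though not by enough on every measure for a firm call. The forecast that the path would run in two stages does not hold: the path runs in one stage.

Now look at C2-C9, and at the new C4-C9: at 99% of the stretch of the path in which the bonds change the electronic energy at B3LYP-D3(BJ)/def2-SVP in the gas phase is 20.6 kcal/mol above the complex of the two partners, with C4-C9 at 1.49 Å (bond order 1.05), N7-H4 at 1.01 Å (0.90), H4-C4 at 2.50 Å (0.01), C2-C9 at 2.18 Å (0.17). The point at 99% of that stretch is not the path's end: its energy stands 25.2 kcal/mol above the minimum at the product end of the path. The calculation closes with a reaction energy of -4.6 kcal/mol in electronic energy between the minima at the two ends of the path at B3LYP-D3(BJ)/def2-SVP in the gas phase.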